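Start with the groups on the reacting atoms in `CC/[C:6]([CH3:7])=[CH:8]/[C:1](C)=[O:5]>>CC[C:6](=[CH2:7])/[CH:8]=[C:1](/C)[OH:5]`. On the left, C1 carries a methyl group and the carbonyl oxygen O5, and C8 links C1 to C6. C6 carries an ethyl group and the methyl carbon C7, and H7 is one of the hydrogens on C7.

As drawn, from left to right, this step is a [1,5] sigmatropic shift of hydrogen from a methyl group, cis to the carbonyl group, to the oxygen of an enone or enal, giving a dienol.

Which bonds change? The H7-C7 bond breaks and the H7-O5 bond forms. C7-C6 and C8-C1 each rise to a double bond. C6-C8 and C1-O5 each drop to a single bond.

What would one expect of the climb? The forecaster reasoned that the strong H7-C7 bond must be partly broken with H7 bridging two atoms. From the structures one would expect a slow thermal process. The forecaster reasoned that an oxygen acceptor should make the transfer somewhat easier than in an all-carbon pentadiene.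

And of the product side? The forecaster argued that turning a carbonyl into an enol should be intrinsically uphill. It reasoned that conjugation of the new diene and the enol oxygen would recover part of that cost. The forecaster mistakenly thought the enone's own lost conjugation would moderate the net penalty as well, though losing that conjugation adds to the cost.

How high is the barrier, then? Barriers are counted from the reactant at its lowest located minimum; unless something else is named they are given in electronic energy, in the gas phase, at ωB97M-V/def2-TZVP//B3LYP-D3(BJ)/def2-SVP. The calculation gives a barrier of 30.5 kcal/mol in electronic energy above the reactant at its lowest located minimum at ωB97M-V/def2-TZVP//B3LYP-D3(BJ)/def2-SVP in the gas phase. The blind forecast of 36.0 kcal/mol for the barrier in electronic energy above the reactant at its lowest located minimum at ωB97M-V/def2-TZVP//B3LYP-D3(BJ)/def2-SVP in the gas phase lies 5.5 kcal/mol over the calculated value.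

What does the kind of energy do to that figure? Next comes a barrier of 27.9 kcal/mol in electronic energy with zero-point energy above the reactant at its lowest located minimum at ωB97M-V/def2-TZVP//B3LYP-D3(BJ)/def2-SVP in the gas phase. The following rung is a barrier of 27.3 kcal/mol in enthalpy above the reactant at its lowest located minimum at ωB97M-V/def2-TZVP//B3LYP-D3(BJ)/def2-SVP in the gas phase.

The free energy of activation is the free-energy difference between the saddle point and the reactant, the quantity that enters the rate of a step. Here the computed climb is a barrier of 28.4 kcal/mol in free energy (harmonic, 1 atm) above the reactant at its lowest located minimum at ωB97M-V/def2-TZVP//B3LYP-D3(BJ)/def2-SVP in the gas phase. The change of standard state brings a barrier of 28.4 kcal/mol in free energy (harmonic, 1 M) above the reactant at its lowest located minimum at ωB97M-V/def2-TZVP//B3LYP-D3(BJ)/def2-SVP in the gas phase. The treatment of the low modes brings a barrier of 28.5 kcal/mol in free energy (low modes after Grimme, 1 atm) above the reactant at its lowest located minimum at ωB97M-V/def2-TZVP//B3LYP-D3(BJ)/def2-SVP in the gas phase. With both changes the step has a barrier of 28.5 kcal/mol in free energy (low modes after Grimme, 1 M) above the reactant at its lowest located minimum at ωB97M-V/def2-TZVP//B3LYP-D3(BJ)/def2-SVP in the gas phase.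

Where does the count begin? The path starts from a minimum of its own, and that zero gives a barrier of 30.3 kcal/mol in electronic energy above the minimum at the reactant end of the path at ωB97M-V/def2-TZVP//B3LYP-D3(BJ)/def2-SVP in the gas phase.

Where does the step lead? The path has a 10.9 kcal/mol reaction energy in electronic energy between the minima at the two ends of the path at ωB97M-V/def2-TZVP//B3LYP-D3(BJ)/def2-SVP in the gas phase. The same path has an 11.6 kcal/mol reaction energy in electronic energy between the minima at the two ends of the path at B3LYP-D3(BJ)/def2-SVP in the gas phase. The calculation also has an 11.1 kcal/mol reaction energy in electronic energy between the separate, relaxed molecules of the two sides at ωB97M-V/def2-TZVP//B3LYP-D3(BJ)/def2-SVP in the gas phase. The blind forecast of 9.0 kcal/mol for the reaction energy in electronic energy between the separate, relaxed molecules of the two sides at ωB97M-V/def2-TZVP//B3LYP-D3(BJ)/def2-SVP in the gas phase lies 2.1 kcal/mol under the calculated value.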